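`O=[C:7]=[CH:9]/[CH:3]=[CH:8]\[CH:2]=[CH:1]\C(F)(F)F`

The one bond that has to be made joins C7 to C1 in `O=[C:7]=[CH:9]/[CH:3]=[CH:8]\[CH:2]=[CH:1]\C(F)(F)F>>O=[C:7]1[CH:9]=[CH:3][CH:8]=[CH:2][C@@H:1]1C(F)(F)F`. As drawn, from left to right, this step is a six-electron ring closure of a dienylketene to a cyclohexa-2,4-dienone. The reactant is an open chain of the carbons C7, C9, C3, C8, C2 and C1. At one end of this chain, C7 carries a doubly bonded oxygen and shares a double bond with C9, which forms the ketene unit. C3-C8 and C2-C1 are the two further double bonds of the chain, and C9-C3 and C8-C2 are its single links. C9 and C2 stand cis across C3-C8, while C8 and the trifluoromethyl group stand trans across C2-C1. The product is a six-membered carbocycle of the same six carbons, with C7 as its carbonyl carbon, bonded to C9 and C1. On this side, C9-C3 and C8-C2 each rise to a double bond, and C7-C9, C3-C8 and C2-C1 each drop to a single bond. Nothing is severed outright. C1 bears the trifluoromethyl group and one hydrogen. It has three neighbours in the reactant and four in the product, the new one being C7. These four neighbours all differ. C1 is a stereocentre in the product, drawn as a single configuration. All energies are electronic energies in the gas phase; each reaction energy is taken between the minima at the two ends of the path; the geometries come from B3LYP-D3(BJ)/def2-SVP and stay the same at both levels. For this step the calculation gives a reaction energy of -25.2 kcal/mol at B3LYP-D3(BJ)/def2-SVP and of -21.4 kcal/mol at B3LYP-D3(BJ)/def2-TZVP: a shift of +3.8 kcal/mol. In this class, with 67 steps counted, shifts run from +2.2 kcal/mol to +3.1 kcal/mol in eight cases of ten, with a median of +2.7 kcal/mol; among those counted, this step lies over that span. On a further step of the class, the class's rule gives its reaction energy at B3LYP-D3(BJ)/def2-TZVP as the one at B3LYP-D3(BJ)/def2-SVP plus 2.7 kcal/mol; the margin is 0.5 kcal/mol, that span's farthest reach from its median; it is the shift's spread that the margin measures: how near either level comes to the true value is another matter. On this step: -25.2 kcal/mol plus 2.7 kcal/mol gives -22.5 kcal/mol; at B3LYP-D3(BJ)/def2-TZVP the calculation gives -21.4 kcal/mol, a gap of 1.1 kcal/mol, outside the margin.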